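Question: for the rearrangement `C1CC([C@@H:6]([O:7][CH:3]=[CH2:2])[CH:1]=[CH2:5])C1>>C1CC(/[CH:6]=[CH:1]\[CH2:5][CH2:2][CH:3]=[O:7])C1`, what does "the barrier" mean, and how does the figure depend on how it is quoted?

Read the drawn structures. In `C1CC([C@@H:6]([O:7][CH:3]=[CH2:2])[CH:1]=[CH2:5])C1` the oxygen O7 joins a vinyl group, C3 and C2, to the carbon C6. C6 also carries a cyclobutyl ring and a second vinyl group, C1 and C5. The two open ends are the methylene carbons C2 and C5. To reach `C1CC(/[CH:6]=[CH:1]\[CH2:5][CH2:2][CH:3]=[O:7])C1`, C2-C5 forms and O7-C6 breaks. C3-O7 rises to a double bond, and C6-C1 rises to a double bond. C2-C3 drops to a single bond, and C1-C5 drops to a single bond. At the transition state the reacting atoms make a ring of six atoms in the chair shape.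

The forecaster reasoned that the alkyl-bearing C6 would steady a partial positive character arising as the oxygen leaves. It therefore expected a climb somewhat below that of the unsubstituted parent. For the reaction energy, the forecaster argued that the strong carbonyl bond should make the step release energy. It thought that the internal alkene would add some stabilisation, and that the cis geometry would take part of it back.

An energy is now needed, and its convention comes with it: what follows is electronic energy at ωB97M-V/def2-TZVP on geometries from B3LYP-D3(BJ)/def2-SVP in the gas phase wherever nothing else is named, with each barrier counted from the reactant at its lowest located minimum. On this scale the saddle point stands at a barrier in electronic energy above the reactant at its lowest located minimum at ωB97M-V/def2-TZVP//B3LYP-D3(BJ)/def2-SVP in the gas phase that comes to 32.6 kcal/mol. Concerning the height of the climb, the blind forecast of 27.5 kcal/mol for the barrier in electronic energy above the reactant at its lowest located minimum at ωB97M-V/def2-TZVP//B3LYP-D3(BJ)/def2-SVP in the gas phase was 5.1 kcal/mol too low. The two sides of the step are separated by a -15.8 kcal/mol reaction energy in electronic energy between the separate, relaxed molecules of the two sides at ωB97M-V/def2-TZVP//B3LYP-D3(BJ)/def2-SVP in the gas phase. The blind forecast of -18.0 kcal/mol for the reaction energy in electronic energy between the separate, relaxed molecules of the two sides at ωB97M-V/def2-TZVP//B3LYP-D3(BJ)/def2-SVP in the gas phase was 2.2 kcal/mol too low.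

Now the kind of energy. With the vibrational ground level included, the calculation has a barrier in electronic energy with zero-point energy above the reactant at its lowest located minimum at ωB97M-V/def2-TZVP//B3LYP-D3(BJ)/def2-SVP in the gas phase that comes to 31.6 kcal/mol. The enthalpy of activation is the difference in enthalpy between the transition state and the reactant, that is, the electronic difference with zero-point and thermal terms added. Here the result is a barrier in enthalpy above the reactant at its lowest located minimum at ωB97M-V/def2-TZVP//B3LYP-D3(BJ)/def2-SVP in the gas phase that comes to 31.1 kcal/mol. Next comes a barrier in free energy (harmonic, 1 atm) above the reactant at its lowest located minimum at ωB97M-V/def2-TZVP//B3LYP-D3(BJ)/def2-SVP in the gas phase that comes to 32.4 kcal/mol. The other treatment of the low modes yields a barrier in free energy (low modes after Grimme, 1 atm) above the reactant at its lowest located minimum at ωB97M-V/def2-TZVP//B3LYP-D3(BJ)/def2-SVP in the gas phase that comes to 32.2 kcal/mol. Changing the standard state leaves a barrier in free energy (low modes after Grimme, 1 M) above the reactant at its lowest located minimum at ωB97M-V/def2-TZVP//B3LYP-D3(BJ)/def2-SVP in the gas phase that comes to 32.2 kcal/mol.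

Finally the level of theory: keeping the structures of the saddle point and of the minima on both sides as B3LYP-D3(BJ)/def2-SVP gave them, the barrier in electronic energy above the reactant at its lowest located minimum in the gas phase is 26.7 kcal/mol at B3LYP-D3(BJ)/def2-SVP, 27.3 kcal/mol at B3LYP/6-31G(d), 32.9 kcal/mol at M06-2X/6-311+G(d,p) and 32.6 kcal/mol at ωB97M-V/def2-TZVP. Against the level of the geometry, going from B3LYP-D3(BJ)/def2-SVP to B3LYP/6-31G(d)//B3LYP-D3(BJ)/def2-SVP, in electronic energy in the gas phase, moves the barrier, counted from the reactant at its lowest located minimum, by 0.7 kcal/mol, which counts as about the same. Likewise, going from B3LYP-D3(BJ)/def2-SVP to M06-2X/6-311+G(d,p)//B3LYP-D3(BJ)/def2-SVP, in electronic energy in the gas phase, raises the barrier, counted from the reactant at its lowest located minimum, by 6.2 kcal/mol.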